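`CCC(=O)[C:9]1=[CH:6][CH2:4][C:2](=O)[O:5][C@H:8]1C`

Two bonds have to break, C4-C2 and C8-O5, and no new bond joins atoms that stand apart in the reactant. The whole change is `CCC(=O)[C:9]1=[CH:6][CH2:4][C:2](=O)[O:5][C@H:8]1C>>CCC(=O)/[C:9]([CH:6]=[CH2:4])=[CH:8]/C.O=[C:2]=[O:5]`. The starting material, `CCC(=O)C1=CCC(=O)O[C@H]1C`, is a six-membered ring of five carbon atoms and one oxygen atom, a cyclic ester with one carbon-carbon double bond in the ring. With labels it reads `CCC(=O)[C:9]1=[CH:6][CH2:4][C:2](=O)[O:5][C@H:8]1C`. Going round the ring from the ester carbon, C2 carries the carbonyl oxygen and is bonded to the ring oxygen O5 and to the methylene carbon C4. C4 is joined to C6, which bears one hydrogen and is double-bonded to C9. C9 carries the propanoyl group, attached through its ketone carbon, and is bonded to C8. C8 is bonded back to O5, bears a methyl group and one hydrogen, and is the one stereogenic centre of the reactant as drawn.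

Once the two ring bonds are gone, the ring has opened and one molecule has become two. C2 departs with O5 and its carbonyl oxygen as carbon dioxide, `O=[C:2]=[O:5]`, and O5-C2 rises to a double bond. In the carbon fragment, C4-C6 rises to a double bond, C9-C8 rises to a double bond, and C6-C9 drops to a single bond. That fragment is `C=C/C(=C\C)C(=O)CC`, labelled `CCC(=O)/[C:9]([CH:6]=[CH2:4])=[CH:8]/C`, a conjugated diene with C4, C6, C9 and C8 in a row. C4 is now a terminal methylene end and C6 carries its one hydrogen. C9 keeps the propanoyl group, on an inner carbon of the diene, and C8 keeps its methyl group and hydrogen at the other end. The propanoyl and methyl groups have no bond of their own among those that change.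

As drawn, this reaction is a retro-hetero-Diels-Alder loss of carbon dioxide from a 3,6-dihydro-2-pyranone to a diene; a card of that class is counted over 53 such reactions that we have computed ourselves, each with a path that joins its two ends; all of them are computed here along the path that forms the new stereogenic double bond in the (E) form, and start from a 3,6-dihydro-2-pyranone with groups at position 6 and on the double bond. The level is ωB97M-V/def2-TZVP//B3LYP-D3(BJ)/def2-SVP in the gas phase, the energies are electronic, and a barrier counts from the minimum at the reactant end of the path. On the card the middle eight tenths of the barriers run from 36.3 kcal/mol to 50.2 kcal/mol, around a median of 40.6 kcal/mol. As an estimate for a member left out, the median of the others has a mean absolute error of 4.9 kcal/mol; for 21% of the members it lies within two kcal/mol. For this reaction the estimate, the median of the other members, is 40.5 kcal/mol. Calculated, the barrier is 49.4 kcal/mol. This barrier lies inside the span in which eight of ten of the card's barriers lie. At 8.9 kcal/mol too low, the estimate's miss is larger than the card's mean error of 4.9 kcal/mol. At the saddle point, for C4-C2 eight of ten of the card's reactions have 1.69 Å to 1.81 Å, the card estimates 1.74 Å, and the calculation gives 1.86 Å; for C8-O5 eight of ten of the card's reactions have 2.20 Å to 2.26 Å, the card estimates 2.24 Å, and the calculation gives 2.17 Å. By how far its bonds have changed, this is a central transition state.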